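Nothing is taken on trust here; each claim waits for its number.

At the reactant end of the path there are two separate molecules and every bond is still as drawn. One is `CC[C:8]#[N+:3][N-:5]C`, a chain in which an ethyl group sits on C8, C8 is triply bonded to a positively charged N3, and N3 is joined to a negatively charged N5 that carries a methyl group. The other is `C[C:2]#[CH:6]`, an alkyne with a methyl group on C2 and a hydrogen on C6. The product is `CC[c:8]1[n:3][n:5](C)[cH:6][c:2]1C`, a ring of five atoms as drawn, in which C8 is now bonded to C2 and N5 to C6.

What has to happen can be read from these drawings. C8-C2 forms and N5-C6 forms, so two new bonds close the ring. The bonds C8-N3 and C2-C6 are triple in the reactants, and neither is triple in the product ring. The reacting atoms C8, N3, N5, C6 and C2 make up a ring of five atoms at the saddle point.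

The drawings leave several things open. Where on the path does the transition state lie? How long are the two new bonds there, and how high is the energy? Do the bonds change in one go, or is there a pause on the way? And what does the molecule look like as the ring closes?

Two conventions are needed to read any answer. On the electronic quantities, the charges are IAO charges and the bond orders are of Wiberg's kind, in the IAO basis. On the energies, energies are given in electronic energy at B3LYP-D3(BJ)/def2-SVP in the gas phase, unless something else is named, and a barrier is counted from the complex of the two partners.

Start with the top of the path and look at the two gaps, C8 to C2 and N5 to C6. In the calculation, at 21% of the stretch of the path in which the bonds change the electronic energy at B3LYP-D3(BJ)/def2-SVP in the gas phase is 9.5 kcal/mol above the complex of the two partners, with C8-C2 at 2.37 Å (bond order 0.21), N5-C6 at 2.39 Å (0.20). Is this point really the saddle? The path search locates it plainly: the transition state comes at 21% of the stretch of the path in which the bonds change. As a verdict on its place, judged by how far the bond changes have come, the transition state is early. A sceptic asks next whether one of the two gaps has closed further than the other at this point, and the computed bond orders say that at the transition state, C8-C2 and N5-C6 are about equally far along.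

How much weight does that height bear? The path's own top corresponds to a barrier of 9.5 kcal/mol in electronic energy above the complex of the two partners at B3LYP-D3(BJ)/def2-SVP in the gas phase. An energy on the same geometry with a second functional gives a barrier of 11.7 kcal/mol in electronic energy above the complex of the two partners at ωB97M-V/def2-TZVP//B3LYP-D3(BJ)/def2-SVP in the gas phase.

Beyond the top the question is whether the path holds a pause. On this matter, along the path the bonds change in one stage.

What remains is to check the ring near the product end, again by the lengths and bond orders of the two new bonds and by the energy. There, at 75% of the stretch of the path in which the bonds change the electronic energy at B3LYP-D3(BJ)/def2-SVP in the gas phase is 54.4 kcal/mol below the complex of the two partners, with C8-C2 at 1.65 Å (bond order 1.01), N5-C6 at 1.73 Å (0.94).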